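Two bonds have to form in `[CH:3]#[N+:7][NH-:8].COC(=O)c1ccc([C:4]#[CH:9])cc1>>COC(=O)c1ccc(-[c:4]2[cH:3][n:7][nH:8][cH:9]2)cc1`: C3-C4 and N8-C9, and none has to break. The ring of the drawn product holds five atoms: C3, N7, N8, C9 and C4.

The partner `[CH:3]#[N+:7][NH-:8]` stays the same in both reactions. The difference lies in the group on C4: the alkyne `[CH:9]#[C:4]c1ccc(C(=O)OC)cc1` carries a 4-(methoxycarbonyl)phenyl group there, and the alkyne `[CH:9]#[C:4]c1ncco1` an oxazol-2-yl group. The group sits directly on an atom of the forming bond C3-C4, and C9, the carbon of the other forming bond, is bonded to C4.

What does this one exchange do to the barrier? Unless something else is named, barriers are counted from the separated molecules and given in electronic energy, in the gas phase, at ωB97M-V/def2-TZVP//B3LYP-D3(BJ)/def2-SVP. Across the pair, going from the oxazol-2-yl member to the 4-(methoxycarbonyl)phenyl member raises the barrier in electronic energy above the separated molecules at ωB97M-V/def2-TZVP//B3LYP-D3(BJ)/def2-SVP in the gas phase by 4.5 kcal/mol, from 4.8 kcal/mol to 9.3 kcal/mol.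

How far has each new bond come at the transition state? The bond orders are of Wiberg's kind, in the IAO basis and the charges are IAO charges, at B3LYP-D3(BJ)/def2-SVP. The group stands on C4. The bond to ask about now is C3-C4, set against N8-C9 in each member. At the transition state of the oxazol-2-yl member, C3-C4 and N8-C9 are about equally far along, and at the transition state of the 4-(methoxycarbonyl)phenyl member, C3-C4 and N8-C9 are about equally far along.

Where on the path do these structures stand? The transition state is early in both members. As for overall progress and evenness, the two members are about the same in the mean share of their change in bond order that the two forming bonds have made and the synchronicity, all at the transition state.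

What charge sits on the atoms of C3-C4? The charge on C4 at the transition state of the oxazol-2-yl member, -0.09 e, is more negative than that at the transition state of the 4-(methoxycarbonyl)phenyl member, -0.06 e. At the other end of that bond, the charge on C3 at the transition state of the oxazol-2-yl member, -0.11 e, is more positive than that at the transition state of the 4-(methoxycarbonyl)phenyl member, -0.14 e.

And on the atoms of N8-C9? The optimised structure of the oxazole reaction has N8 with a charge of -0.37 e at the transition state of the oxazol-2-yl member and C9 with a charge of -0.17 e. The ester reaction has N8 with a charge of -0.35 e at the transition state of the 4-(methoxycarbonyl)phenyl member and C9 with a charge of -0.19 e.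

Where does the step end once the ring has closed? The reaction energy in electronic energy between the separate, relaxed molecules of the two sides at ωB97M-V/def2-TZVP//B3LYP-D3(BJ)/def2-SVP in the gas phase for the oxazol-2-yl member, -117.0 kcal/mol, is lower than that for the 4-(methoxycarbonyl)phenyl member, -111.0 kcal/mol.

And what do the barriers look like at the level used for the geometries? The barrier in electronic energy above the separated molecules at B3LYP-D3(BJ)/def2-SVP in the gas phase for the oxazol-2-yl member, 2.4 kcal/mol, is lower than that for the 4-(methoxycarbonyl)phenyl member, 6.7 kcal/mol.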